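`C[Si-:4](C)[S@H+:2]Cc1ccc(Br)cc1`

A: Start with the drawing. Si4 carries two methyl groups and a formal negative charge. S2 carries a benzyl group with a bromine on its ring, the hydrogen H2 and a formal positive charge. Si4 and S2 are bonded directly.

B: Then write out the change.

A: Drawn in full, the reaction runs `C[Si-:4](C)[S@H+:2]Cc1ccc(Br)cc1>>C[SiH:4](C)[S:2]Cc1ccc(Br)cc1`. The step drawn here, read from left to right, is a shift of a hydrogen from sulfur to silicon in the Lewis adduct of a silylene with a single thiol molecule, the second half of the insertion into the S-H bond, computed in the gas phase.

B: Which bonds must change in the drawing?

A: Si4-H2 forms and S2-H2 breaks, in the same step. The drawn product carries no formal charges.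

B: Where was the saddle point located?

A: The saddle point and the minima on both sides were optimised at B3LYP-D3(BJ)/def2-SVP, in gas phase. Every other level that we take up is a single point on those structures.

B: Then two things are open. How high is the barrier, and how far does the number differ from one level to the next?

A: Unless something else is named, barriers are counted from the reactant at its lowest located minimum and given in electronic energy, in the gas phase, at B3LYP-D3(BJ)/def2-SVP. The calculation gives a barrier that comes to 11.7 kcal/mol in electronic energy above the reactant at its lowest located minimum at B3LYP-D3(BJ)/def2-SVP in the gas phase. For the step as a whole it has a reaction energy that comes to -53.3 kcal/mol in electronic energy between the reactant and the product, each at its lowest located minimum at B3LYP-D3(BJ)/def2-SVP in the gas phase.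

B: Keep the structures and change the basis set. What does B3LYP-D3(BJ)/6-31G(d) give?

A: There we find a barrier that comes to 13.1 kcal/mol in electronic energy above the reactant at its lowest located minimum at B3LYP-D3(BJ)/6-31G(d)//B3LYP-D3(BJ)/def2-SVP in the gas phase. Going from B3LYP-D3(BJ)/def2-SVP to B3LYP-D3(BJ)/6-31G(d)//B3LYP-D3(BJ)/def2-SVP, in electronic energy in the gas phase, raises the barrier, counted from the reactant at its lowest located minimum, by 1.4 kcal/mol. Beside it stands a reaction energy that comes to -55.6 kcal/mol in electronic energy between the reactant and the product, each at its lowest located minimum at B3LYP-D3(BJ)/6-31G(d)//B3LYP-D3(BJ)/def2-SVP in the gas phase.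

B: And B3LYP/6-31G(d), the next name on the list?

A: That single point yields a barrier that comes to 8.9 kcal/mol in electronic energy above the reactant at its lowest located minimum at B3LYP/6-31G(d)//B3LYP-D3(BJ)/def2-SVP in the gas phase. Going from B3LYP-D3(BJ)/def2-SVP to B3LYP/6-31G(d)//B3LYP-D3(BJ)/def2-SVP, in electronic energy in the gas phase, lowers the barrier, counted from the reactant at its lowest located minimum, by 2.8 kcal/mol. The step as a whole comes out as a reaction energy that comes to -57.0 kcal/mol in electronic energy between the reactant and the product, each at its lowest located minimum at B3LYP/6-31G(d)//B3LYP-D3(BJ)/def2-SVP in the gas phase.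

B: Now a different functional and a different basis set together. What about PBE0-D3(BJ)/def2-TZVP?

A: Here the saddle point stands at a barrier that comes to 10.7 kcal/mol in electronic energy above the reactant at its lowest located minimum at PBE0-D3(BJ)/def2-TZVP//B3LYP-D3(BJ)/def2-SVP in the gas phase. Going from B3LYP-D3(BJ)/def2-SVP to PBE0-D3(BJ)/def2-TZVP//B3LYP-D3(BJ)/def2-SVP, in electronic energy in the gas phase, moves the barrier, counted from the reactant at its lowest located minimum, by 1.0 kcal/mol: the two values count as about the same. With it comes a reaction energy that comes to -55.5 kcal/mol in electronic energy between the reactant and the product, each at its lowest located minimum at PBE0-D3(BJ)/def2-TZVP//B3LYP-D3(BJ)/def2-SVP in the gas phase.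

B: One name remains, ωB97X-D/def2-SVP, which has the basis set of the optimisation. What are its two values?

A: For the product side the calculation has a reaction energy that comes to -57.3 kcal/mol in electronic energy between the reactant and the product, each at its lowest located minimum at ωB97X-D/def2-SVP//B3LYP-D3(BJ)/def2-SVP in the gas phase. For the saddle point it has a barrier that comes to 12.8 kcal/mol in electronic energy above the reactant at its lowest located minimum at ωB97X-D/def2-SVP//B3LYP-D3(BJ)/def2-SVP in the gas phase. Going from B3LYP-D3(BJ)/def2-SVP to ωB97X-D/def2-SVP//B3LYP-D3(BJ)/def2-SVP, in electronic energy in the gas phase, raises the barrier, counted from the reactant at its lowest located minimum, by 1.1 kcal/mol.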